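The reaction as drawn is `O=[N+]([O-])c1cccc([N:4]=[N+:6]=[N-:8])c1.C[C:2]#[CH:5]>>C[c:2]1[n:4](-c2cccc([N+](=O)[O-])c2)[n:6][n:8][cH:5]1`. N4 and N8 are the two ends of the azide chain. N4 carries the aryl ring, whose nitro group stands in the meta position, and N8 carries no substituent. C2 and C5 are the two ends of the triple bond: C2 bears the methyl group and C5 bears a hydrogen. N4-C2 and N8-C5 are the two bonds that form, and they close a ring of five atoms. In the product the methyl group and the aryl ring stand on neighbouring ring atoms.

The step drawn here, read from left to right, is a 1,3-dipolar cycloaddition of an azide to an alkyne.

What should this step cost, and what should it release? From the structures one would expect the azide to have to bend before the new bonds can form. The forecaster reasoned that both partners must distort and that this distortion sets the barrier. The methyl group next to the aryl ring was thought to add a further penalty. The remote nitro group should have only a small electronic effect on the alkyne. For the energy of the whole step, the forecaster reasoned that a carbon-carbon pi bond and the weak azide pi system are traded for two strong sigma bonds and a new ring. That trade should make the step strongly downhill.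

How high is the climb? For all that follows, energies are given in electronic energy at ωB97M-V/def2-TZVP//B3LYP-D3(BJ)/def2-SVP in the gas phase, unless something else is named, and a barrier is counted from the separated molecules. The calculation gives a 19.6 kcal/mol barrier in electronic energy above the separated molecules at ωB97M-V/def2-TZVP//B3LYP-D3(BJ)/def2-SVP in the gas phase. The blind forecast of 27.0 kcal/mol for the barrier in electronic energy above the separated molecules at ωB97M-V/def2-TZVP//B3LYP-D3(BJ)/def2-SVP in the gas phase came out 7.4 kcal/mol too high.

From where is the climb counted? The complex of the two partners is a starting point of its own, and from it the path shows a 24.6 kcal/mol barrier in electronic energy above the complex of the two partners at ωB97M-V/def2-TZVP//B3LYP-D3(BJ)/def2-SVP in the gas phase. The distance between the two zeros can also be read at the level of the geometries. Counted from the complex of the two partners the barrier in electronic energy at B3LYP-D3(BJ)/def2-SVP in the gas phase is 6.2 kcal/mol higher than counted from the separated molecules. Keep basis-set superposition in mind: with a double-zeta basis, partners that sit close use each other's basis functions, so the complex and the saddle point both come out a few kcal/mol too low relative to the separated molecules.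

What happens when the geometries stay and the level changes? The barrier in electronic energy above the separated molecules in the gas phase, always with the saddle point and the minima on both sides as optimised at B3LYP-D3(BJ)/def2-SVP, comes to 13.2 kcal/mol at B3LYP-D3(BJ)/def2-SVP, 16.8 kcal/mol at B3LYP/6-31G(d), 22.3 kcal/mol at M06-2X/def2-TZVP, 13.3 kcal/mol at PBE0-D3(BJ)/def2-SVP and 19.6 kcal/mol at ωB97M-V/def2-TZVP. Three comparisons start from the level of the geometries. In the first, going from B3LYP-D3(BJ)/def2-SVP to B3LYP/6-31G(d)//B3LYP-D3(BJ)/def2-SVP, in electronic energy in the gas phase, raises the barrier, counted from the separated molecules, by 3.6 kcal/mol. In the second, going from B3LYP-D3(BJ)/def2-SVP to M06-2X/def2-TZVP//B3LYP-D3(BJ)/def2-SVP, in electronic energy in the gas phase, raises the barrier, counted from the separated molecules, by 9.1 kcal/mol. In the third, going from B3LYP-D3(BJ)/def2-SVP to PBE0-D3(BJ)/def2-SVP//B3LYP-D3(BJ)/def2-SVP, in electronic energy in the gas phase, moves the barrier, counted from the separated molecules, by 0.1 kcal/mol, which counts as about the same.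

The medium is the last thing to vary. For the one solvent, going from the gas phase to a conductor-like polarizable continuum model of acetonitrile at B3LYP-D3(BJ)/def2-SVP, in electronic energy, raises the barrier, counted from the separated molecules, by 2.3 kcal/mol. With its other model, going from the gas phase to the SMD (solvation model based on density) continuum model of acetonitrile at B3LYP-D3(BJ)/def2-SVP, in electronic energy, raises the barrier, counted from the separated molecules, by 1.2 kcal/mol. For the second solvent, going from the gas phase to a conductor-like polarizable continuum model of toluene at B3LYP-D3(BJ)/def2-SVP, in electronic energy, raises the barrier, counted from the separated molecules, by 1.3 kcal/mol. With the other model of that solvent, going from the gas phase to the SMD (solvation model based on density) continuum model of toluene at B3LYP-D3(BJ)/def2-SVP, in electronic energy, moves the barrier, counted from the separated molecules, by 0.0 kcal/mol, which counts as about the same.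

Where does the step lead? The path shows a reaction energy of -63.7 kcal/mol in electronic energy between the minima at the two ends of the path at B3LYP-D3(BJ)/def2-SVP in the gas phase. The same path has a reaction energy of -65.4 kcal/mol in electronic energy between the minima at the two ends of the path at ωB97M-V/def2-TZVP//B3LYP-D3(BJ)/def2-SVP in the gas phase. The two sides show a reaction energy of -70.4 kcal/mol in electronic energy between the separate, relaxed molecules of the two sides at ωB97M-V/def2-TZVP//B3LYP-D3(BJ)/def2-SVP in the gas phase. The blind forecast of -64.0 kcal/mol for the reaction energy in electronic energy between the separate, relaxed molecules of the two sides at ωB97M-V/def2-TZVP//B3LYP-D3(BJ)/def2-SVP in the gas phase came out 6.4 kcal/mol too high.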